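Question: for the step `C[S:5]C.COc1ccc([C:6](=[O:1])[O:8][OH:7])cc1>>C[S:5](C)=[O:7].COc1ccc([C:6]([OH:1])=[O:8])cc1`, what is the barrier at each of two kinds of calculation on one set of geometries, where does the step stand among the steps of its class, and what is to be allowed for on a next step of that class?

S5-O7 and H7-O1 have to be made; O7-H7 and O7-O8 have to be broken. As drawn, from left to right, this step is an oxidation of a sulfide or thiophene at sulfur by a peracid.

The sulfide is dimethyl sulfide: S5 carries two methyl groups and has no bond to oxygen. The peracid is a benzene ring with two substituents para to each other, a methoxy group and the carbon C6. C6 is bonded to the ring, to O1 by a double bond and to O8 by a single bond. O8 is joined to O7, and O7 carries H7, so the chain from the ring runs C6, O8, O7, H7. The ring and the methoxy group carry no bond that changes.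

S5-O7 forms, and O7 parts from O8 as O7-O8 breaks. O7 gives up its hydrogen as well: O7-H7 breaks and H7-O1 forms, which puts H7 on the carbonyl oxygen of the peracid. At C6, C6-O1 drops to a single bond and O8-C6 rises to a double bond. Both methyl groups stay on S5. New in the products are dimethyl sulfoxide, with S5 bearing O7 by a double bond, and the carboxylic acid, in which C6 bears O8 by a double bond and O1 carries the former H7.

Geometries from B3LYP-D3(BJ)/def2-SVP; on them electronic energies in the gas phase, barriers from the separated molecules. This step's barrier is 8.0 kcal/mol at B3LYP/def2-SVP and 4.8 kcal/mol at B3LYP-D3(BJ)/def2-SVP: it moves by -3.2 kcal/mol. The class's own record, 68 steps computed alike: a median move of -3.8 kcal/mol, eight of ten from -5.6 kcal/mol to -3.2 kcal/mol: this step lies at the upper edge of that span. Add the class's median to a barrier at B3LYP/def2-SVP: in eight of ten or more of these steps the sum lay within 1.8 kcal/mol of the barrier at B3LYP-D3(BJ)/def2-SVP; on a next step of the class allow for as much. On this step itself 8.0 kcal/mol with the median added gives 4.2 kcal/mol, 0.6 kcal/mol from the 4.8 kcal/mol at B3LYP-D3(BJ)/def2-SVP: within that allowance; without the median added the miss is 3.2 kcal/mol; this step is itself among the 68 steps counted.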